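I start at the reactant end of the path, with the two molecules on the left of this scheme and all their bonds as drawn: `c1csc([C:1]#[N+:8][O-:5])c1.C[C:3]#[CH:4]>>C[c:3]1[c:1](-c2cccs2)[n:8][o:5][cH:4]1`

The step drawn here, read from left to right, is a 1,3-dipolar cycloaddition of a nitrile oxide to an alkyne.

As a synthetic chemist, I read the drawing for which atom ends up beside which. In the left-hand molecule, C1 carries a ring with sulfur in it and is triply bonded to N8. N8 carries O5, with the positive formal charge on N8 and the negative one on O5. The alkyne has two different ends: C3 carries the methyl group and C4 carries a hydrogen. On the right, C1-C3 is a new bond and O5-C4 is a new bond, so the methyl-bearing end of the alkyne has joined the carbon and the hydrogen-bearing end has joined the oxygen. Every atom on the left is found again on the right, so the two molecules simply add to each other.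

The product carries a new five-membered ring with nitrogen and oxygen side by side. That ring runs C1, N8, O5, C4, C3 and back to C1. C1-N8 and C3-C4, the two triple bonds of the left-hand side, both end up inside it. The drawing tells me which bonds have to form. The energy along the way is for the calculation.

In what follows, the level is B3LYP-D3(BJ)/def2-SVP in the gas phase, the energies are given in electronic energy and a barrier is counted from the complex of the two partners, unless something else is named. Likewise, the charges are IAO charges and the bond orders are of Wiberg's kind, in the IAO basis.

In the calculation, the atoms to watch are C1 with C3 and O5 with C4, and at 1% of the stretch of the path in which the bonds change, the electronic energy at B3LYP-D3(BJ)/def2-SVP in the gas phase is 11.8 kcal/mol above the complex of the two partners, with C1-C3 at 2.56 Å (bond order 0.06), O5-C4 at 2.49 Å (0.06).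

Where on the path does the top of the climb lie?

The transition state comes at 26% of the stretch of the path in which the bonds change.

How high is that top? The climb comes out as a 17.5 kcal/mol barrier above the complex of the two partners, in electronic energy at B3LYP-D3(BJ)/def2-SVP in the gas phase. Right beside it stands a 20.1 kcal/mol barrier above the complex of the two partners, in electronic energy at ωB97M-V/def2-TZVP//B3LYP-D3(BJ)/def2-SVP in the gas phase.

How far have the two forming bonds come at the transition state? At the transition state the two forming bonds stand, on average, at 20% of their change in bond order; under 40% counts as early and over 60% as late, so it is early; the per cent of the stretch measures something else, the place on the way.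

The path runs in one stage.

Then the bonds to look at are again C1-C3 and O5-C4: at 97% of the stretch of the path in which the bonds change, the electronic energy at B3LYP-D3(BJ)/def2-SVP in the gas phase is 59.2 kcal/mol below the complex of the two partners, with C1-C3 at 1.49 Å (bond order 1.14), O5-C4 at 1.48 Å (1.04).

The path goes on beyond the point at 97% of that stretch: the energy there is still 13.6 kcal/mol above the minimum at the product end of the path.

For the step as drawn, the calculation gives a -72.8 kcal/mol reaction energy between the minima at the two ends of the path, in electronic energy at B3LYP-D3(BJ)/def2-SVP in the gas phase.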